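Notes to self on this one: `CC(C)(C)C[CH:8]=[O+:4][BH-:7](C)C>>CC(C)(C)C[CH2:8][O:4][B:7](C)C`. Groups around the reacting atoms first, as drawn. C8 is a formyl carbon: it carries one hydrogen and a methylene group, and that methylene group carries a tert-butyl group. O4 is the carbonyl oxygen, double-bonded to C8, and its other bond goes to B7, which gives O4 a formal plus charge. B7 carries two methyl groups and the hydrogen H7, and it has a formal minus charge. C8 and B7 are not bonded to each other; O4 stands between them. The reactant is one neutral molecule, an aldehyde with its oxygen bound to a dimethylboron unit that still holds its hydrogen. The step happens inside that molecule, with no second partner: H7 moves from boron to carbon, B7-H7 breaks, H7-C8 forms in the same step, and C8-O4 drops to a single bond. New in the product: C8 bears two hydrogens, the former H7 being one of them, and B7 has three bonds, with the formal charges on O4 and B7 gone. The numbers of 44 reactions of our own computing, each, as drawn, a hydride shift from boron to carbon in the Lewis adduct of a borane and a carbonyl compound, stand together on a card (a summary in numbers, counted over reactions of one class) of this reaction's class; all of them start from the adduct of an aldehyde whose formyl group stands on a CH2 group, and borane or dimethylborane, and have their barrier counted from that adduct, not from the free reactants. All energies here are electronic, at ωB97M-V/def2-TZVP//B3LYP-D3(BJ)/def2-SVP in the gas phase, and a barrier is measured from the minimum at the reactant end of the path. Half of the card's barriers lie under 12.6 kcal/mol, half over it; the middle eight tenths reach from 9.7 kcal/mol to 14.0 kcal/mol. The card's test on itself: each member is left out in turn and given the median of the others; the mean absolute error is 1.6 kcal/mol, and 73% of the estimates lie within two kcal/mol. For this reaction the estimate, the median of the other members, is 12.5 kcal/mol. This reaction's own calculation finds a barrier of 12.7 kcal/mol. That lies inside the span of the card's middle eight tenths. Estimate and calculation lie 0.2 kcal/mol apart, the estimate too low; on the mean the card errs by 1.6 kcal/mol, so this miss is the smaller. At the saddle point, the card has H7-C8 between 1.92 Å and 2.12 Å in eight of ten reactions and estimates 2.05 Å; calculated: 1.93 Å; the card has B7-H7 between 1.24 Å and 1.26 Å in eight of ten reactions and estimates 1.25 Å; calculated: 1.26 Å.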